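We begin at the reactant end of the path, with the ring closed and the drawing in front of us, and we take it slowly. Here is the step as we write it on the board: `C[C@@:5]1(Oc2ccccc2)[CH:8]=[CH:2][C:6]1=O>>C/[C:5](Oc1ccccc1)=[CH:8]\[CH:2]=[C:6]=O`. The ring of the reactant has four atoms. Going round it we meet C5, C8, C2 and C6. C5 carries a methyl group and a phenoxy group, and the phenoxy oxygen stays on C5 across the arrow. C6 is the carbonyl carbon, and its oxygen stays on it too. C8 and C2 each carry one hydrogen and are joined by the ring's double bond.

Now we read across the arrow. C6-C5 breaks, and with it the ring is gone. C8-C5 rises to a double bond, C2-C8 drops to a single bond, and C6-C2 rises to a double bond. That leaves C6 with double bonds to both C2 and its oxygen. The step drawn here, read from left to right, is an electrocyclic ring opening of a cyclobutenone to a vinylketene. Along the path the bonds change in one stage.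

So far we have read the drawing; heights and distances have to come from the calculation. One note for the board: unless something else is named, an energy here is an electronic energy at B3LYP-D3(BJ)/def2-SVP in the gas phase, and a barrier is counted from the minimum at the reactant end of the path. And one more: bond orders are Wiberg bond orders in the IAO basis.

We keep our eyes on C6-C5, the one bond drawn as broken, and we walk up the path. 25% into the stretch of the path in which the bonds change, the electronic energy at B3LYP-D3(BJ)/def2-SVP in the gas phase stands at 10.1 kcal/mol above the minimum at the reactant end of the path; C6-C5 is 1.76 Å long (bond order 0.76). At what point of the stretch does C6-C5 go through the middle of its change? C6-C5 reaches half of its change at 57% of the stretch of the path in which the bonds change.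

Where does the transition state lie? The transition state is reached at 62% of that stretch. How high does it stand? The calculation finds a barrier above the minimum at the reactant end of the path, in electronic energy at B3LYP-D3(BJ)/def2-SVP in the gas phase that comes to 22.5 kcal/mol. Next to it on the board we write a barrier above the minimum at the reactant end of the path, in electronic energy at ωB97M-V/def2-TZVP//B3LYP-D3(BJ)/def2-SVP in the gas phase that comes to 26.9 kcal/mol. And how far has the bond change come at that point? Judged by how far the bond change has come at the transition state, 58% (under 40% early, over 60% late), the transition state is central; the per cent of the stretch says where it lies on the way, which is another measure.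

Now C6-C5 again, on the product side of the transition state. 77% into the stretch of the path in which the bonds change, the electronic energy at B3LYP-D3(BJ)/def2-SVP in the gas phase stands at 19.2 kcal/mol above the minimum at the reactant end of the path; C6-C5 is 2.25 Å long (bond order 0.22). From the point at 77% of that stretch the energy has 26.0 kcal/mol yet to fall to the minimum at the product end of the path. The step carries a reaction energy of -6.8 kcal/mol between the minima at the two ends of the path, in electronic energy at B3LYP-D3(BJ)/def2-SVP in the gas phase.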